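In `C[c:2]1[n:8][n:1][n:3](-c2cccc(-c3ccccc3F)c2)[n:4]1>>C[C:2]#[N+:4][N-:3]c1cccc(-c2ccccc2F)c1.[N:8]#[N:1]` the bonds that have to be broken are C2-N8 and N3-N1, and the bonds that have to be built up are C2-N4 and N1-N8, both already present in the ring. As drawn, from left to right, this step is a loss of dinitrogen from a 2,5-disubstituted tetrazole to a nitrile imine.

The reactant, `C[c:2]1[n:8][n:1][n:3](-c2cccc(-c3ccccc3F)c2)[n:4]1`, is built on a five-membered ring of one carbon and four nitrogen atoms, running C2, N8, N1, N3, N4 and back to C2. Three of the ring atoms, N8, N1 and N4, carry nothing beyond their ring neighbours. C2 carries a methyl group and N3 carries an aryl group, with N4 lying between these two substituted atoms; N8 and N1 form the other arc of the ring. The aryl group is a phenyl ring bearing, meta to its bond to N3, a second phenyl ring, and this second ring has a fluorine atom ortho to the bond between the two rings. The methyl group and the whole aryl group stay untouched in the step.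

C2-N8 and N3-N1 break, and the ring opens at both places. N8 and N1 depart as dinitrogen, `N#N`, joined by a triple bond. The other product, `C[C:2]#[N+:4][N-:3]c1cccc(-c2ccccc2F)c1`, is an open chain running from the methyl group through C2 and N4 to N3: C2 and N4 are joined by a triple bond, N4 bears a formal positive charge, and N3, with two bonds, to N4 and to the aryl group, bears a formal negative charge. Both products are neutral overall, and the only rings left are the two phenyl rings.

Electronic energies in the gas phase, barriers from the minimum at the reactant end of the path; both levels on geometries from B3LYP-D3(BJ)/def2-SVP. This step's barrier reads 39.4 kcal/mol at B3LYP-D3(BJ)/def2-SVP and 46.9 kcal/mol at ωB97M-V/def2-TZVP, a move by +7.5 kcal/mol. Over 55 steps of the class, computed alike, that change has a median of +7.6 kcal/mol; its middle eight tenths run from +7.3 kcal/mol to +7.9 kcal/mol: this step lies inside that span. A next step of this class computed alike: its barrier at B3LYP-D3(BJ)/def2-SVP plus the class's median, give or take 0.3 kcal/mol, is what to expect at ωB97M-V/def2-TZVP: it held in eight of ten or more of these steps. For this step the sum is 47.0 kcal/mol and the barrier at ωB97M-V/def2-TZVP 46.9 kcal/mol: 0.1 kcal/mol apart, within the allowance; taken as it is, the barrier at B3LYP-D3(BJ)/def2-SVP misses that at ωB97M-V/def2-TZVP by 7.5 kcal/mol; this step is one of the 55 steps counted.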